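`COC(=O)C[c:4]1[n:5][n:1][cH:3][n:2][n:11]1.C[C:7]#[CH:10]`

Two bonds have to be made, C4-C10 and C3-C7, between the atoms labelled in the reaction as drawn: `COC(=O)C[c:4]1[n:5][n:1][cH:3][n:2][n:11]1.C[C:7]#[CH:10]>>COC(=O)C[C@@:4]12[N:5]=[N:1][C@@H:3]([N:2]=[N:11]1)[C:7](C)=[CH:10]2`. The step drawn here, read from left to right, is a Diels-Alder reaction of an azine with an alkyne. The azine is `COC(=O)C[c:4]1[n:5][n:1][cH:3][n:2][n:11]1`, a six-membered ring of four nitrogen atoms and two carbon atoms, in which N5 is bonded to N1 and N2 to N11. Its carbon C4 bears a methylene group attached to a methyl ester, and its carbon C3 bears a hydrogen atom. The alkyne is `[CH:10]#[C:7]C`, propyne, with a hydrogen atom on its terminal carbon C10 and a methyl group on C7. The drawing has no bond that breaks outright. C10-C7 drops from a triple to a double bond. C4-N5, C4-N11, N1-C3 and N2-C3 drop to single bonds, while N5-N1 and N11-N2 rise to double bonds. New in `COC(=O)C[C@:4]12[CH:10]=[C:7](C)[C@H:3]([N:2]=[N:11]1)[N:1]=[N:5]2` is a bicyclic frame, in which the bridgeheads C4 and C3 are linked by three two-atom bridges. C4 now bears the ester side chain, N5, N11 and C10, and C3 bears its hydrogen atom, N1, N2 and C7. Electronic energies in the gas phase, barriers from the separated molecules; both levels on geometries from B3LYP-D3(BJ)/def2-SVP. 11.5 kcal/mol at B3LYP-D3(BJ)/def2-SVP, 15.2 kcal/mol at B3LYP-D3(BJ)/def2-TZVP: this step's barrier moves by +3.7 kcal/mol between the two. Its class, 182 steps computed alike, has a median of +3.0 kcal/mol for that change, with eight of ten from +2.5 kcal/mol to +4.0 kcal/mol: this step lies inside that span. For a next step of this class computed alike, add the class's median to its barrier at B3LYP-D3(BJ)/def2-SVP and allow 1.0 kcal/mol either way for the barrier at B3LYP-D3(BJ)/def2-TZVP: of the steps counted, eight of ten or more bear that out. With no median added, this step's two barriers, 11.5 kcal/mol and 15.2 kcal/mol, are 3.7 kcal/mol apart; the sum with the median, 14.5 kcal/mol, is 0.7 kcal/mol off, within the allowance. This step is itself among the 182 steps counted.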